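The ring of atoms in which the bonds change belongs to this reaction: `C#[C:7][CH:2](C)[N:6](C)[C:8](C)=O>>C/[N:6]=[CH:2]\C.C#[C:7][C:8](C)=O`. The steps of one class all share one pattern of changing bonds between the same elements; in this step a carbon-carbon bond forms, a carbon-carbon bond breaks, a carbon-nitrogen bond breaks and a carbon-nitrogen single bond becomes a double bond; the members are steps that start from one molecule, taken from two public data sets and computed anew. For the class it counts which bonds change and which of them share an atom, nothing else in the molecule; no member has more than 10 non-hydrogen atoms.

What is the starting molecule? It is the tertiary amide `C#[C:7][CH:2](C)[N:6](C)[C:8](C)=O`. N6 carries a methyl group, the carbonyl carbon C8 and C2. C8 bears the carbonyl oxygen and a methyl group. C2 bears a hydrogen, a methyl group and the ethynyl group, whose inner carbon is C7.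

Which atoms make up the ring? At the saddle point the reacting atoms C2, C7, C8 and N6 form a ring of four. Its sides are C2-C7, C7-C8, C8-N6 and N6-C2.

Which bonds change along those sides? C8-C7 forms. C2-C7 breaks, and N6-C8 breaks. C2-N6 rises to a double bond.

What comes out? Two molecules leave the step. The imine `C/[CH:2]=[N:6]\C` has C2-N6 as its double bond, with a methyl group on each of these two atoms and a hydrogen on C2. The ketone `C#[C:7][C:8](C)=O` has the new bond C8-C7, and C8 now bears the ethynyl group beside its oxygen and its methyl group.

Measured from the minimum at the reactant end of the path, the two barriers share one level, B3LYP-D3(BJ)/def2-SVP in the gas phase, which also gave geometries and harmonic frequencies; in this class one molecule passes through the saddle point. No vibration is ever at rest; what all of them keep at absolute zero is the zero-point energy, and its change enters the barrier. In electronic energy the barrier is 79.1 kcal/mol, with zero-point energy 76.0 kcal/mol: this step's correction comes to -3.1 kcal/mol. Among 151 steps of this class the correction runs from -4.2 kcal/mol to -2.4 kcal/mol in four cases of five, with -3.2 kcal/mol as its median; the step told here lies inside that range. The rule to carry over: electronic barrier less 3.2 kcal/mol gives the barrier with zero-point energy, within 1.0 kcal/mol for at least four in five counted steps. Tried on this step: 79.1 kcal/mol with 3.2 kcal/mol taken off comes to 75.9 kcal/mol; the calculation gives 76.0 kcal/mol: 0.1 kcal/mol off, inside the margin.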